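`C[C:5]#[CH:3].C1CCC([S:4][OH:9])C1>>C/[CH:5]=[CH:3]/[S@:4](C1CCCC1)=[O:9]`

`C[C:5]#[CH:3].FC(F)(F)c1cccc([S:4][OH:9])c1>>C/[CH:5]=[CH:3]/[S@:4](c1cccc(C(F)(F)F)c1)=[O:9]`

The pair shown is made of two reactions of a single class: from left to right as drawn, a syn addition of a sulfenic acid to an alkyne over five centres, giving the vinyl sulfoxide each time.

The single change is the group on S4: a cyclopentyl ring in the cyclopentyl member, a 3-(trifluoromethyl)phenyl ring in the 3-(trifluoromethyl)phenyl member. Note where it sits: directly on S4, one of the atoms whose bonds change, on the left-hand side and on the right-hand side alike, and attached through a ring carbon each time. In the 3-(trifluoromethyl)phenyl member the trifluoromethyl group stands further off, on the ring position meta to that ring carbon. Left-hand side, in each member: two separate molecules. One is propyne, with its triple bond between the terminal C3 and C5, the carbon carrying the methyl group. The other is the sulfenic acid, with S4 bound to O9 and O9 bound to H9. Right-hand side, in each member: one molecule, the vinyl sulfoxide, where S4 has C3, O9 and the ring carbon as neighbours. Bond changes, told once for both members: C3-S4 and C5-H9 are new, and O9-H9 is gone. C5-C3 is a triple bond on the left-hand side and a double bond on the right-hand side. The sulfur-oxygen bond is drawn single on the left-hand side and double on the right-hand side.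

One definition serves both members: right-hand side less left-hand side, taken between the separate, relaxed molecules of the two sides; only the level changes; the reaction energies stay electronic and in the gas phase; lower means more negative or less positive, and a lower member is named only where the two differ by more than 1.0 kcal/mol; the same structures, those optimised at B3LYP-D3(BJ)/def2-SVP, are used at both levels.

For the reaction energy at B3LYP-D3(BJ)/def2-SVP the calculation returns -27.7 kcal/mol for the cyclopentyl member and -22.7 kcal/mol for the 3-(trifluoromethyl)phenyl member; the two differ by 5.0 kcal/mol, with the cyclopentyl member the lower.

Taken at ωB97M-V/def2-TZVP, the reaction energy is -30.7 kcal/mol in the cyclopentyl member's case and -27.7 kcal/mol in the 3-(trifluoromethyl)phenyl member's; the two differ by 3.0 kcal/mol, with the cyclopentyl member the lower.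

The 3-(trifluoromethyl)phenyl member's reaction energy less the cyclopentyl member's equals the energy of an exchange on paper, in which the 3-(trifluoromethyl)phenyl member's reaction runs forwards and the cyclopentyl member's backwards.

As the level changes, the cyclopentyl member's reaction energy shifts by -3.0 kcal/mol, the 3-(trifluoromethyl)phenyl member's by -5.0 kcal/mol; with its sign, the difference is +5.0 kcal/mol before and +3.0 kcal/mol after the change, 2.0 kcal/mol apart.

The count for this class covers 217 pairs built from 172 reactions: this change of level shifts a reaction energy by 4.4 kcal/mol and the difference within a pair by 0.5 kcal/mol, median sizes; in eight pairs out of ten the difference changes by at most 1.2 kcal/mol; a lower member is named at B3LYP-D3(BJ)/def2-SVP in 144 pairs; at ωB97M-V/def2-TZVP that member stays lower in 124, gives way in none, and the call is too close in 20; that count includes this pair.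

If the pair is a new one of this class, take the difference at ωB97M-V/def2-TZVP to be its value at B3LYP-D3(BJ)/def2-SVP: within 1.2 kcal/mol of that value eight times out of ten; of the 144 ranked pairs the ranking survives in 124; the 0.5 kcal/mol of a difference compares with 4.4 kcal/mol for a reaction energy on its own: at least double; the counts compare one setting with the other and give no verdict on either level.

Held against that rule, this pair's difference changes by 2.0 kcal/mol, outside the rule's 1.2 kcal/mol; at B3LYP-D3(BJ)/def2-SVP as at ωB97M-V/def2-TZVP, the lower reaction energy belongs to the cyclopentyl member.

How often such an estimate holds was counted on some computed cases of the class; for further cases it may hold less often.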